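`Fc1cccc([C:5](c2cccc(F)c2)=[O+:1][O-:9])c1.[OH2:3]>>Fc1cccc([C:5](c2cccc(F)c2)([O:1][OH:9])[OH:3])c1`

`C1CC([C:5](C2CCC2)=[O+:1][O-:9])C1.[OH2:3]>>C1CC([C:5](C2CCC2)([O:1][OH:9])[OH:3])C1`

Taken from left to right as drawn, the one reaction is an addition of the O-H bond of a single water or alcohol molecule across a carbonyl oxide, computed in the gas phase and so is the other.

One change separates the two structures: the pair of 3-fluorophenyl groups on C5 in the 3-fluorophenyl member is a pair of cyclobutyl groups in the cyclobutyl member. The left-hand side of each reaction holds two molecules. One is the carbonyl oxide, with C5 double-bonded to O1, a formal positive charge on O1 and a formal negative charge on the terminal O9. The other is a single water molecule, made up of O3, H3 and a second hydrogen. The right-hand side of each reaction is one uncharged molecule, in which C5 carries a hydroxyl group through O3, while the former H3 now stands on O9. Two bonds are new on the right, C5-O3 and O9-H3. O3-H3 is gone, and C5-O1 drops to a single bond. Both formal charges are gone as well. A 3-fluorophenyl group is a six-membered carbon ring with fluorine meta to the point of attachment; a cyclobutyl group is a saturated four-membered carbon ring. The changed group stands directly on C5, an atom whose bonds change, on the left and on the right, with two copies in each molecule. In the 3-fluorophenyl member, each fluorine lies four bonds from C5.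

Right-hand side less left-hand side, taken between the separate, relaxed molecules of the two sides: that is either member's reaction energy; reactants and products keep their gas-phase structures, and the solvent model is applied to these in a single-point calculation; the reaction energies compared are electronic ones, from the single level B3LYP-D3(BJ)/def2-SVP; which member has the lower, that is the more negative, reaction energy is said only for differences above 1.0 kcal/mol.

For the reaction energy in the gas phase the calculation returns -41.6 kcal/mol for the 3-fluorophenyl member and -45.5 kcal/mol for the cyclobutyl member, so that the cyclobutyl member lies 3.9 kcal/mol lower.

The 3-fluorophenyl member has a reaction energy of -36.0 kcal/mol in a conductor-like polarizable continuum model of acetonitrile, the cyclobutyl member one of -37.1 kcal/mol; the difference comes to 1.1 kcal/mol, and the lower value belongs to the cyclobutyl member.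

Run the cyclobutyl member's reaction forwards and the 3-fluorophenyl member's backwards, on paper: the energy of that exchange is the cyclobutyl member's reaction energy less the 3-fluorophenyl member's.

Between the gas phase and the conductor-like model of acetonitrile the shifts in reaction energy are +5.6 kcal/mol for the 3-fluorophenyl member, +8.4 kcal/mol for the cyclobutyl member; the difference between the two changes by 2.8 kcal/mol, from -3.9 kcal/mol to -1.1 kcal/mol.

In this class, where 132 pairs of 95 reactions are counted, this change of medium shifts a reaction energy by 6.8 kcal/mol and the difference within a pair by 0.6 kcal/mol, median sizes; in eight pairs out of ten the difference changes by at most 1.6 kcal/mol; 87 pairs can be ranked in the gas phase, and in the conductor-like model of acetonitrile the ranking is unchanged in 79, reversed in none and lost, as too close, in 8; this pair is part of that count.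

In the case of one more pair from this class, the difference in the gas phase is kept as the estimate in the conductor-like model of acetonitrile, with 1.6 kcal/mol either way covering eight cases out of ten; the ranking is kept in 79 of 87 ranked pairs; for a single reaction energy the median shift is 6.8 kcal/mol, two times the difference's 0.6 kcal/mol or more; agreement between the two settings is counted; the accuracy of the continuum model is a separate matter.

The rule, applied to this pair, misses by 2.8 kcal/mol, outside the 1.6 kcal/mol allowed; in the gas phase as in the conductor-like model of acetonitrile, the lower reaction energy belongs to the cyclobutyl member.

How often such an estimate holds was counted on some computed cases of the class; for further cases it may hold less often.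

On the same geometries the more reliable ωB97M-V/def2-TZVP gives gas-phase reaction energies of -43.8 kcal/mol for the 3-fluorophenyl member and -43.0 kcal/mol for the cyclobutyl member. By those values the two reaction energies are too close to rank. In acetonitrile, by the same solvent shifts as above, they become -38.2 kcal/mol for the 3-fluorophenyl member and -34.6 kcal/mol for the cyclobutyl member, so there the 3-fluorophenyl member has the lower reaction energy, the reverse of the order found above.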